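How high is the barrier of this step, and which number do I quote when people say "the barrier"?

Good question, and we start with the drawing, before any number: `[CH:5]#[N+:3][CH2-:8].C1COC(C[C:9]#[CH:4])O1>>C1COC(C[C:9]2=[CH:4][CH2:8][N:3]=[CH:5]2)O1`. On the left stands a chain of three atoms. C5 carries one hydrogen and a triple bond to N3, which bears the formal positive charge. N3 is bonded to C8, a methylene end with the formal negative charge. Beside it stands a terminal alkyne. C4 carries its hydrogen and C9 carries a methylene group. That methylene is attached to a five-membered ring with two oxygen atoms, a cyclic acetal. Two new bonds appear in the drawing, C5-C9 and C8-C4. The product holds a second five-membered ring, this one with a nitrogen in it.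

The step drawn here, read from left to right, is a 1,3-dipolar cycloaddition of a nitrile ylide to an alkyne.

Before any calculation, what could one say from these structures? The forecaster reasoned that nitrile ylides would be among the most reactive dipoles. It thought their frontier orbitals would sit high and the interaction with the alkyne would be strong. The forecaster judged the alkyne unactivated, which should keep the barrier from being negligible. The acetal beyond the methylene was thought to be too remote to add more than a small cost. So the forecaster expected a low barrier. For the energy of the whole step, the forecaster reasoned that two new carbon-carbon sigma bonds would replace one pi bond of the alkyne and the formal pi bond of a highly energetic ylide. It expected the conjugated double bonds of the product ring to help as well. The forecaster concluded that the step should be strongly downhill.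

Now to your question. One saddle point can be quoted as several different numbers, all of them correct. We fix a convention first: the level is ωB97M-V/def2-TZVP//B3LYP-D3(BJ)/def2-SVP in the gas phase and the energies are given in electronic energy, unless something else is named; a barrier is counted from the separated molecules. On those terms the calculation gives a barrier in electronic energy above the separated molecules at ωB97M-V/def2-TZVP//B3LYP-D3(BJ)/def2-SVP in the gas phase that comes to 9.6 kcal/mol. The blind forecast of 9.0 kcal/mol for the barrier in electronic energy above the separated molecules at ωB97M-V/def2-TZVP//B3LYP-D3(BJ)/def2-SVP in the gas phase came out 0.6 kcal/mol too low, which counts as a hit.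

Next comes the method: keeping the structures of the saddle point and of the minima on both sides as B3LYP-D3(BJ)/def2-SVP gave them, the barrier in electronic energy above the separated molecules in the gas phase is 7.8 kcal/mol at B3LYP-D3(BJ)/def2-SVP, 8.8 kcal/mol at B3LYP-D3(BJ)/def2-TZVP, 10.2 kcal/mol at M06-2X/def2-TZVP, 10.2 kcal/mol at ωB97X-D/6-311+G(d,p) and 9.6 kcal/mol at ωB97M-V/def2-TZVP. Three shifts against the geometry's own method are worth spelling out. Going from B3LYP-D3(BJ)/def2-SVP to B3LYP-D3(BJ)/def2-TZVP//B3LYP-D3(BJ)/def2-SVP, in electronic energy in the gas phase, moves the barrier, counted from the separated molecules, by 1.0 kcal/mol, which counts as about the same. Going from B3LYP-D3(BJ)/def2-SVP to M06-2X/def2-TZVP//B3LYP-D3(BJ)/def2-SVP, in electronic energy in the gas phase, raises the barrier, counted from the separated molecules, by 2.4 kcal/mol. Going from B3LYP-D3(BJ)/def2-SVP to ωB97X-D/6-311+G(d,p)//B3LYP-D3(BJ)/def2-SVP, in electronic energy in the gas phase, raises the barrier, counted from the separated molecules, by 2.4 kcal/mol.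

Last come the solvent models. Going from the gas phase to a conductor-like polarizable continuum model of acetonitrile at B3LYP-D3(BJ)/def2-SVP, in electronic energy, raises the barrier, counted from the separated molecules, by 1.9 kcal/mol, and going from the gas phase to the SMD (solvation model based on density) continuum model of acetonitrile at B3LYP-D3(BJ)/def2-SVP, in electronic energy, raises the barrier, counted from the separated molecules, by 1.4 kcal/mol. For the second solvent, going from the gas phase to a conductor-like polarizable continuum model of toluene at B3LYP-D3(BJ)/def2-SVP, in electronic energy, raises the barrier, counted from the separated molecules, by 1.1 kcal/mol, and going from the gas phase to the SMD (solvation model based on density) continuum model of toluene at B3LYP-D3(BJ)/def2-SVP, in electronic energy, moves the barrier, counted from the separated molecules, by 0.6 kcal/mol, which counts as about the same.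

That leaves where the step leads. The calculation finds a reaction energy of -95.2 kcal/mol in electronic energy between the separate, relaxed molecules of the two sides at ωB97M-V/def2-TZVP//B3LYP-D3(BJ)/def2-SVP in the gas phase. The blind forecast of -65.0 kcal/mol for the reaction energy in electronic energy between the separate, relaxed molecules of the two sides at ωB97M-V/def2-TZVP//B3LYP-D3(BJ)/def2-SVP in the gas phase came out 30.2 kcal/mol too high. The path itself shows a reaction energy of -91.7 kcal/mol in electronic energy between the minima at the two ends of the path at ωB97M-V/def2-TZVP//B3LYP-D3(BJ)/def2-SVP in the gas phase. The geometry's own method shows a reaction energy of -88.2 kcal/mol in electronic energy between the minima at the two ends of the path at B3LYP-D3(BJ)/def2-SVP in the gas phase.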